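I take the drawn step as all I have: `C[N:3]1[C@H](c2cccs2)[C@H](CCC1)C(OC)=O.C(=C)[CH2:2][Br:4]>>C=C[CH2:2][N@+:3]1(C)CCC[C@H](C(=O)OC)[C@H]1c1cccs1.[Br-:4]`. The forecaster reasoned that the lone pair on N3 would attack C2 from the back. It reasoned that bromide would leave as the new bond forms. In kind, the step is an SN2 attack on an alkyl halide by a tertiary amine.

I read the drawing myself next. N3 carries a methyl group and sits in a six-membered ring. A thienyl group stands on the ring carbon next to N3. The ester group stands on the ring carbon beyond that one. The left side shows two neutral molecules. The right side shows an ammonium cation and a bromide anion. N3-C2 forms. C2-Br4 breaks. I commit to that reading.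

I take the barrier first. The forecaster reasoned that pulling opposite charges apart would be costly. It expected the vinyl group next to C2 to lower the barrier. It expected the good leaving group to help as well. The forecaster thought the nearby thienyl and ester groups would obstruct the approach to N3. It reasoned that these groups would also slightly weaken N3 as a nucleophile.

Then the geometry. The forecaster pictured a late transition state. It expected C2-Br4 to be stretched well beyond its normal length. The forecaster thought the vinyl group and the groups around N3 would keep N3-C2 fairly long. It expected that bond to be substantially formed even so.

Now I turn to the calculation. Behind coordinates and energies stands OrbMol v2 (a neural network potential). I fix the terms here: the scale is gas-phase free energy (low modes after Grimme, at 298 K and 1 atm), from the two partners' complex, except where stated.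

How high is the step? The calculation arrives at a barrier of 26.7 kcal/mol. The blind forecast of 22.0 kcal/mol for the barrier was 4.7 kcal/mol too low. The path was traced from one initial conformer.

Next, the bonds. Charges and Wiberg bond orders are those of GFN2-xTB. The saddle point carries a bond order of 0.36 for N3-C2 at the saddle point and a bond order of 0.43 for C2-Br4.

I take the breaking bond now. The reactant has C2-Br4 measuring 1.96 Å in the path's first minimum. The computed saddle point has C2-Br4 of length 2.58 Å in the transition state. On this bond, the forecast of 2.50 Å for C2-Br4 ended up 0.08 Å too short.

One bond remains, the forming one. The product has an N3-C2 length of 1.52 Å at the path's end. The computed saddle point has N3-C2 at 1.97 Å in the transition state. The guess of 2.08 Å for N3-C2 ended up 0.11 Å too long. The potential mimics ωB97M-V with def2-TZVPD.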